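`ClC(Cl)(Cl)[C:4]([O:5][C@H:1](c1ccoc1)[CH:8]=[CH2:6])=[NH:3]`

A trichloromethyl group sits on C4 and a furan ring on C1, and those are the two groups to look at in the drawing: `ClC(Cl)(Cl)[C:4]([O:5][C@H:1](c1ccoc1)[CH:8]=[CH2:6])=[NH:3]>>ClC(Cl)(Cl)[C:4](=[O:5])[NH:3][CH2:6]/[CH:8]=[CH:1]\c1ccoc1`. As drawn, from left to right, this step is a [3,3]-sigmatropic rearrangement of an allylic imidate to an amide (the Overman type). In the reactant, `[CH2:6]=[CH:8][C@H:1]([O:5][C:4](=[NH:3])C(Cl)(Cl)Cl)c1ccoc1`, C4 is the imidate carbon: it carries the trichloromethyl group, a double bond to N3 and a single bond to O5. N3 bears one hydrogen. O5 links C4 to C1, the stereocentre of the molecule, which holds a hydrogen, the furan ring and a vinyl group. In that vinyl group C8 is the inner carbon, bonded to C1, and C6 is the methylene end. The product, `[O:5]=[C:4]([NH:3][CH2:6]/[CH:8]=[CH:1]\c1ccoc1)C(Cl)(Cl)Cl`, is an amide: C4 is a carbonyl carbon bearing the trichloromethyl group, and N3 is the amide nitrogen, joined to C6. The new bond is N3-C6, and O5-C1 breaks. C4-O5 rises to a double bond and N3-C4 drops to a single bond. C1-C8 rises to a double bond and C8-C6 drops to a single bond. C1 is no stereocentre in the product: it is an alkene carbon with one hydrogen and the furan ring, and the furan ring and C6 are drawn on the same side of C1-C8. At the saddle point the reacting atoms form a ring of six atoms, in a chair shape. The zero of every barrier is the reactant at its lowest located minimum; nothing was optimised in a solvent model: the gas-phase geometries are kept, and the energy in such a model is computed on them as they are; barriers are told in electronic energy, at B3LYP-D3(BJ)/def2-SVP. This step has a barrier of 26.3 kcal/mol in the gas phase and one of 24.6 kcal/mol in a conductor-like polarizable continuum model of toluene; the shift with the change of medium is -1.7 kcal/mol. Looking at all 395 counted steps of this class, the barrier shifts by a median of -1.0 kcal/mol, in eight of ten steps by -1.7 kcal/mol to -0.2 kcal/mol; this step belongs to those counted and lies at the lower edge of that span. If a further step of this class is in question, the class's rule gives that step's barrier in the conductor-like model of toluene as the one in the gas phase less 1.0 kcal/mol; the margin that goes with the estimate is 0.8 kcal/mol (so far does the span reach from its median); the margin speaks of the shift alone and leaves open whether the continuum model is right; at 0.8 kcal/mol the margin is over half of the median's 1.0 kcal/mol: the rule says which way the barrier shifts rather than how far. With this step's own numbers the rule reads 26.3 kcal/mol less 1.0 kcal/mol, or 25.3 kcal/mol, and the calculation in the conductor-like model of toluene has 24.6 kcal/mol; the two lie 0.7 kcal/mol apart, inside the margin; with nothing taken off the gap would be 1.7 kcal/mol. With the geometries unchanged, a better level, ωB97M-V/def2-TZVP, gives this step a gas-phase barrier of 34.1 kcal/mol.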